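How many ways can `CCC(C)=[N+]=[N-]` and `C=C[Se]C` join up, and how high is the barrier on each?

Begin with what all the ways have in common. With labels, the two partners are `CC[C:6](C)=[N+:2]=[N-:1]` and `C[Se][CH:4]=[CH2:5]`. In the first, C6 carries the ethyl and methyl groups and is joined to N2, and N1 stands at the end of the chain. In the second, C4 carries the selenium atom with its methyl group, and C5 is the bare methylene end. On all four paths, C6 and N1 each bond to one carbon of the alkene. Two bonds form, C6-N2 drops to a single bond, and C4-C5 drops to a single bond as well. Each drawn product holds a five-membered ring with a double bond between N1 and N2.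

The fork lies in which atom meets which carbon. On path 4 and path 3, the new bonds are C6-C4 and N1-C5. On path 1 and path 2, the new bonds are C6-C5 and N1-C4. Within each pair the bonds are the same, and the paths go by their products. Path 4 ends in `CC[C@@:6]1(C)[N:2]=[N:1][CH2:5][C@H:4]1[Se]C` and path 3 in `CC[C@@:6]1(C)[N:2]=[N:1][CH2:5][C@@H:4]1[Se]C`, which differ in the configuration at C4. Path 1 ends in `CC[C@@:6]1(C)[CH2:5][C@@H:4]([Se]C)[N:1]=[N:2]1` and path 2 in `CC[C@:6]1(C)[CH2:5][C@@H:4]([Se]C)[N:1]=[N:2]1`, which differ in the configuration at C6.

That leaves three questions. Does the choice of pairing change the barrier? Does the configuration change it? And what do the two new bonds look like at each transition state?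

Take path 4. Its optimised saddle point has C6-C4 at 2.29 Å and N1-C5 at 2.21 Å at the transition state of path 4. One convention for what comes next: by bond order is meant the Wiberg bond order in the IAO basis, at B3LYP-D3(BJ)/def2-SVP. With that in hand, on average the two forming bonds stand at 34% of their change in bond order at the transition state of path 4. The energy of this point needs a convention too: what follows is electronic energy at ωB97M-V/def2-TZVP on geometries from B3LYP-D3(BJ)/def2-SVP in the gas phase wherever nothing else is named, with each barrier counted from the separated molecules. This saddle point has a 12.3 kcal/mol barrier in electronic energy above the separated molecules at ωB97M-V/def2-TZVP//B3LYP-D3(BJ)/def2-SVP in the gas phase on path 4.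

Path 1 brings the other pairing. Its transition state has C6-C5 at 2.20 Å and N1-C4 at 2.36 Å at the transition state of path 1, and on average the two forming bonds stand at 32% of their change in bond order. The calculation finds a 10.5 kcal/mol barrier in electronic energy above the separated molecules at ωB97M-V/def2-TZVP//B3LYP-D3(BJ)/def2-SVP in the gas phase on path 1.

Path 3 makes the bonds of path 4, with the opposite configuration at C4. Its saddle point has C6-C4 at 2.29 Å and N1-C5 at 2.21 Å at the transition state of path 3, and on average the two forming bonds stand at 34% of their change in bond order. This structure comes to a 12.2 kcal/mol barrier in electronic energy above the separated molecules at ωB97M-V/def2-TZVP//B3LYP-D3(BJ)/def2-SVP in the gas phase on path 3.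

Path 2 makes the bonds of path 1, with the opposite configuration at C6. Here the structure has C6-C5 at 2.20 Å and N1-C4 at 2.37 Å at the transition state of path 2, and on average the two forming bonds stand at 32% of their change in bond order. Its computed value is an 11.5 kcal/mol barrier in electronic energy above the separated molecules at ωB97M-V/def2-TZVP//B3LYP-D3(BJ)/def2-SVP in the gas phase on path 2.

Now set the paths side by side. Take the pair that forms C6-C5 and N1-C4. The barrier in electronic energy above the separated molecules at ωB97M-V/def2-TZVP//B3LYP-D3(BJ)/def2-SVP in the gas phase of path 2 and that of path 1 lie 1.0 kcal/mol apart, which counts as about the same. Path 1 and path 2 lie too close to name a winner.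

Next, the two pairings. From path 3 to path 1 the barrier in electronic energy above the separated molecules at ωB97M-V/def2-TZVP//B3LYP-D3(BJ)/def2-SVP in the gas phase goes down by 1.7 kcal/mol, from 12.2 kcal/mol to 10.5 kcal/mol. From path 1 to path 4 the barrier in electronic energy above the separated molecules at ωB97M-V/def2-TZVP//B3LYP-D3(BJ)/def2-SVP in the gas phase goes up by 1.8 kcal/mol, from 10.5 kcal/mol to 12.3 kcal/mol. The barrier in electronic energy above the separated molecules at ωB97M-V/def2-TZVP//B3LYP-D3(BJ)/def2-SVP in the gas phase on path 2, 11.5 kcal/mol, and that on path 4, 12.3 kcal/mol, are about the same. The four barriers cover a range of 1.8 kcal/mol between the lowest and the highest value of the barrier in electronic energy above the separated molecules at ωB97M-V/def2-TZVP//B3LYP-D3(BJ)/def2-SVP in the gas phase in the series.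

What of the products? In rising order of the reaction energy in electronic energy between the separate, relaxed molecules of the two sides at ωB97M-V/def2-TZVP//B3LYP-D3(BJ)/def2-SVP in the gas phase: path 1, -43.4 kcal/mol, and path 2, -43.4 kcal/mol, about the same; path 3, -41.3 kcal/mol, and path 4, -41.1 kcal/mol, about the same.

Last, the transition states themselves. How evenly do the two new bonds come along on each path? In rising order of the synchronicity at the transition state: path 2, 0.85, and path 1, 0.86, about the same; path 3, 0.98, and path 4, 0.98, about the same. For the pairing of path 4, at the transition state of path 4, C6-C4 and N1-C5 are about equally far along. Its partner path looks alike: C6-C4 and N1-C5 are about equally far along at the transition state of path 3. And where along the way do these saddle points stand? The transition state is early in all four paths.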